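Look at the reactant with me, `[H]/[N:5]=[CH:7]/[NH:6][CH:3]=[O:9]`. What sits where? C3 is a formyl carbon: it carries H3, a double bond to O9 and a single bond to N6. N6 is an amide nitrogen with one hydrogen of its own, and it is joined to C7. C7 bears a hydrogen and a double bond to N5, and N5 is an imine nitrogen with one hydrogen. So you have a chain that runs O9, C3, N6, C7, N5, with H3 hanging on C3 at one end and N5 at the other.

Now read the products, `[O+:9]#[C-:3]` and `[NH2:5][CH+:7][NH-:6]`. What has to happen? H3 leaves its carbon, so C3-H3 breaks. It ends up on the imine nitrogen, so N5-H3 forms. The formyl carbon also parts from the chain, so N6-C3 breaks. What remains of the formyl group is C3 and O9 alone, drawn with a triple bond, and the other fragment keeps N5, C7 and N6, with N5-C7 dropping to a single bond.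

Which atoms close the loop at the saddle point? H3, C3, N6, C7 and N5 form a ring of five there, and O9 stands outside that ring, on C3.

Before any energy you need the convention: the level is B3LYP-D3(BJ)/def2-SVP in the gas phase and the energies are given in electronic energy, unless something else is named; a barrier is counted from the minimum at the reactant end of the path. The saddle point and the minima on both sides were optimised there, and each further level is a single point on those structures.

Two things are open. How far does the barrier differ once the level changes? And how high is it at each level?

Take the shift ahead of the heights. For the level with the same basis set, set against B3LYP-D3(BJ)/def2-SVP, B3LYP/def2-SVP//B3LYP-D3(BJ)/def2-SVP moves the barrier, counted from the minimum at the reactant end of the path, by 0.1 kcal/mol, which counts as about the same, both in electronic energy in the gas phase.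

And the barriers themselves, level by level? The computed answer is that, with the saddle point and the minima on both sides kept as optimised at B3LYP-D3(BJ)/def2-SVP, the barrier in electronic energy above the minimum at the reactant end of the path in the gas phase comes to 44.4 kcal/mol at B3LYP-D3(BJ)/def2-SVP, 44.5 kcal/mol at B3LYP/def2-SVP and 45.4 kcal/mol at M06-2X/def2-TZVP.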